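Two bonds have to break and none has to be made in `CCOC(=O)[C@@H]1[C@@H](C)[C@:9]2(C)[N:7]=[CH:5][C@H:6]1[N:1]=[N:3]2>>CCOC(=O)[C@@H]1[C@@H](C)[C:9](C)=[N:7][CH:5]=[CH:6]1.[N:1]#[N:3]`: C9-N3 and N1-C6.

What else changes can be read off the two sides. C9-N7 and C6-C5 each rise to a double bond, C5-N7 drops to a single bond, and N3-N1 rises to the triple bond of the departing dinitrogen. The ring of six atoms that runs through C9, N7, C5 and C6 stays closed. It carries the ester group and a methyl group on its two remaining carbons, and another methyl group on C9.

As drawn, from left to right, this step is a retro-Diels-Alder loss of dinitrogen from the bridged adduct of an azine and an alkene or allene.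

How high is the saddle point of this step at the level where its geometry was found? That structure and the minima on both sides were optimised at B3LYP-D3(BJ)/def2-SVP. Here the level is B3LYP-D3(BJ)/def2-SVP in the gas phase, energies are told in electronic energy and a barrier is measured from the reactant at its lowest located minimum, save where something else is named. The calculation gives a 7.4 kcal/mol barrier at B3LYP-D3(BJ)/def2-SVP in the gas phase, in electronic energy, above the reactant at its lowest located minimum.

What barrier do other levels give? Each of them is a single point on those optimised geometries. The first single point yields a 9.9 kcal/mol barrier at M06-2X/6-311+G(d,p)//B3LYP-D3(BJ)/def2-SVP in the gas phase, in electronic energy, above the reactant at its lowest located minimum. The second yields a 9.7 kcal/mol barrier at M06-2X/def2-TZVP//B3LYP-D3(BJ)/def2-SVP in the gas phase, in electronic energy, above the reactant at its lowest located minimum.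

How do the two sides of the step stand to each other in energy, with the product ring and dinitrogen taken apart? The level of the geometries yields a -31.5 kcal/mol reaction energy at B3LYP-D3(BJ)/def2-SVP in the gas phase, in electronic energy, between the separate, relaxed molecules of the two sides. The first single point comes with a -34.6 kcal/mol reaction energy at M06-2X/6-311+G(d,p)//B3LYP-D3(BJ)/def2-SVP in the gas phase, in electronic energy, between the separate, relaxed molecules of the two sides. The second comes with a -36.7 kcal/mol reaction energy at M06-2X/def2-TZVP//B3LYP-D3(BJ)/def2-SVP in the gas phase, in electronic energy, between the separate, relaxed molecules of the two sides.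

What separates each single-point barrier from the barrier at the level of the geometries? For the first single point, from B3LYP-D3(BJ)/def2-SVP to M06-2X/6-311+G(d,p)//B3LYP-D3(BJ)/def2-SVP the barrier, counted from the reactant at its lowest located minimum, rises by 2.5 kcal/mol; both barriers are in electronic energy in the gas phase. For the second, from B3LYP-D3(BJ)/def2-SVP to M06-2X/def2-TZVP//B3LYP-D3(BJ)/def2-SVP the barrier, counted from the reactant at its lowest located minimum, rises by 2.3 kcal/mol; both barriers are in electronic energy in the gas phase.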